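Let's start with what we can read off the board. We have a six-membered ring with one carbon-carbon double bond and one nitrogen-nitrogen double bond. In the ethoxycarbonyl member, `CCOC(=O)[C:1]1=[CH:6][CH2:4][N:5]=[N:2][C@H:9]1C`, the group stands on C1 through its carbonyl carbon; in the methoxycarbonyloxy member, `COC(=O)O[C:1]1=[CH:6][CH2:4][N:5]=[N:2][C@H:9]1C`, it stands on C1 through an oxygen. Nothing else differs between the two. C1 shares the carbon-carbon double bond with C6 and is joined on its other side to C9, which bears the methyl group and the bond to N2. C4 carries the bond to N5. Both C4-N5 and C9-N2 must break, dinitrogen leaves, and the four carbons remain as a diene. The varied group sits on C1, an atom that loses no bond, directly next to C9, where a bond to nitrogen breaks.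

The forecaster expected C1 to change the most in character along the path. It reasoned that C1 would carry a good share of delocalized electron density as C9-N2 lengthened, but this premise mistakes the site: any charge or radical character that develops on C9 spreads to C6 rather than to C1, the middle carbon of the C9-C1-C6 allyl unit. From that premise it reasoned that a carbonyl on C1 would extend that conjugation, and that it would do so more in the transition state than in the starting alkene. It thought that the oxygen of the other group would already stabilize the reactant through its lone pairs, and that it would do less for an electron-poor allylic system. It concluded that the ethoxycarbonyl member should have the lower barrier. It judged that the gap should be small but real because the group would stand on a carbon whose own bonds would not be breaking.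

The level is ωB97M-V/def2-TZVP//B3LYP-D3(BJ)/def2-SVP in the gas phase and the energies are given in electronic energy, unless something else is named; a barrier is counted from the reactant at its lowest located minimum. On the order of the two members, the blind forecast that the ethoxycarbonyl member would have the lower barrier does not hold: the barrier in electronic energy above the reactant at its lowest located minimum at ωB97M-V/def2-TZVP//B3LYP-D3(BJ)/def2-SVP in the gas phase for the ethoxycarbonyl member, 12.5 kcal/mol, is higher than that for the methoxycarbonyloxy member, 11.4 kcal/mol. Now the size of the gap. The blind forecast of 1.5 kcal/mol for the gap by which the ethoxycarbonyl member would lie below the other, both barriers taken in electronic energy above the reactant at its lowest located minimum at ωB97M-V/def2-TZVP//B3LYP-D3(BJ)/def2-SVP in the gas phase, came out 2.6 kcal/mol too large. In the calculation, the barrier in electronic energy above the reactant at its lowest located minimum at ωB97M-V/def2-TZVP//B3LYP-D3(BJ)/def2-SVP in the gas phase of the ethoxycarbonyl member lies 1.1 kcal/mol above that of the methoxycarbonyloxy member.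

We go to the two transition states and take the bonds one at a time. We begin with C9-N2, the bond at the neighbour of C1. C9-N2 at the transition state of the ethoxycarbonyl member, 1.79 Å, is shorter than that bond at the transition state of the methoxycarbonyloxy member, 1.87 Å. Then we turn to C4-N5, the other breaking bond. C4-N5 at the transition state of the methoxycarbonyloxy member, 1.78 Å, is shorter than that bond at the transition state of the ethoxycarbonyl member, 1.86 Å.

We need a convention for the next question: bond orders are Wiberg bond orders in the IAO basis, at B3LYP-D3(BJ)/def2-SVP. The two members are about the same in the mean share of their change in bond order that the two breaking bonds have made and the synchronicity, all at the transition state. On the position along the path, the transition state is early in both members.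

Then the far end of the step, the separated diene and dinitrogen. The reaction energy in electronic energy between the separate, relaxed molecules of the two sides at ωB97M-V/def2-TZVP//B3LYP-D3(BJ)/def2-SVP in the gas phase for the ethoxycarbonyl member, -32.0 kcal/mol, is higher than that for the methoxycarbonyloxy member, -37.3 kcal/mol. We also look at the two barriers once more. The barrier in electronic energy above the reactant at its lowest located minimum at B3LYP-D3(BJ)/def2-SVP in the gas phase for the ethoxycarbonyl member, 9.5 kcal/mol, is higher than that for the methoxycarbonyloxy member, 8.1 kcal/mol.

Does the C4-N5 distance at the transition state go along with the barrier? In this pair the lower barrier in electronic energy above the reactant at its lowest located minimum at ωB97M-V/def2-TZVP//B3LYP-D3(BJ)/def2-SVP in the gas phase goes with the shorter C4-N5 distance at the transition state.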